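Student: If I keep one saddle point and change the level of theory, how high is the barrier each time?

Tutor: A barrier always belongs to some level, so that is a fair thing to ask. Let us take it slowly and begin with the drawing: `CS(=O)(=O)[N:9]=[N+:1]=[N-:7].c1coc([C:6]#[CH:4])c1>>CS(=O)(=O)[n:9]1[n:1][n:7][cH:4][c:6]1-c1ccco1`. N9 carries the methylsulfonyl group and is bonded to N1, the central atom of a chain of three nitrogens. N1 has the formal positive charge, and N7, at the end of the chain, has the formal negative charge. On the other molecule, C6 carries a furan ring, while C4, the end of the triple bond, carries a hydrogen. Two bonds form, N9-C6 and N7-C4. The drawn product holds a five-membered ring with the furan ring on C6.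

The step drawn here, read from left to right, is a 1,3-dipolar cycloaddition of an azide to an alkyne.

The saddle point and the minima on both sides were optimised at B3LYP-D3(BJ)/def2-SVP, and every other level is a single point on those structures. How high is the barrier at the level of the geometry? What do the other levels give, and how far does each number lie from that first one?

The level is B3LYP-D3(BJ)/def2-SVP in the gas phase, the energies are given in electronic energy and a barrier is counted from the separated molecules, unless something else is named. For the step itself, the calculation gives an 11.9 kcal/mol barrier at B3LYP-D3(BJ)/def2-SVP in the gas phase, in electronic energy, above the separated molecules. The first single point yields a 10.4 kcal/mol barrier at B3LYP-D3(BJ)/6-31G(d)//B3LYP-D3(BJ)/def2-SVP in the gas phase, in electronic energy, above the separated molecules. A further basis set brings a 16.2 kcal/mol barrier at B3LYP-D3(BJ)/def2-TZVP//B3LYP-D3(BJ)/def2-SVP in the gas phase, in electronic energy, above the separated molecules. Turning to the other method on the list, the same structures carry a 17.1 kcal/mol barrier at ωB97X-D/def2-SVP//B3LYP-D3(BJ)/def2-SVP in the gas phase, in electronic energy, above the separated molecules. With its second basis set, there is an 18.2 kcal/mol barrier at ωB97X-D/6-311+G(d,p)//B3LYP-D3(BJ)/def2-SVP in the gas phase, in electronic energy, above the separated molecules.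

What about the two ends of the path? At the level of the geometry, the step comes with a -68.3 kcal/mol reaction energy at B3LYP-D3(BJ)/def2-SVP in the gas phase, in electronic energy, between the separate, relaxed molecules of the two sides. The single points start with a -68.2 kcal/mol reaction energy at B3LYP-D3(BJ)/6-31G(d)//B3LYP-D3(BJ)/def2-SVP in the gas phase, in electronic energy, between the separate, relaxed molecules of the two sides. Then comes a -58.1 kcal/mol reaction energy at B3LYP-D3(BJ)/def2-TZVP//B3LYP-D3(BJ)/def2-SVP in the gas phase, in electronic energy, between the separate, relaxed molecules of the two sides. The other method has a -73.4 kcal/mol reaction energy at ωB97X-D/def2-SVP//B3LYP-D3(BJ)/def2-SVP in the gas phase, in electronic energy, between the separate, relaxed molecules of the two sides. Its second basis set has a -66.6 kcal/mol reaction energy at ωB97X-D/6-311+G(d,p)//B3LYP-D3(BJ)/def2-SVP in the gas phase, in electronic energy, between the separate, relaxed molecules of the two sides.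

Now the barriers once more, each set against the level of the geometry, in the same order. With B3LYP-D3(BJ)/def2-SVP as the reference, B3LYP-D3(BJ)/6-31G(d)//B3LYP-D3(BJ)/def2-SVP gives a barrier, counted from the separated molecules, that is 1.5 kcal/mol lower, in electronic energy in the gas phase. Next, with B3LYP-D3(BJ)/def2-SVP as the reference, B3LYP-D3(BJ)/def2-TZVP//B3LYP-D3(BJ)/def2-SVP gives a barrier, counted from the separated molecules, that is 4.3 kcal/mol higher, in electronic energy in the gas phase. For the third single point, with B3LYP-D3(BJ)/def2-SVP as the reference, ωB97X-D/def2-SVP//B3LYP-D3(BJ)/def2-SVP gives a barrier, counted from the separated molecules, that is 5.2 kcal/mol higher, in electronic energy in the gas phase. Finally, with B3LYP-D3(BJ)/def2-SVP as the reference, ωB97X-D/6-311+G(d,p)//B3LYP-D3(BJ)/def2-SVP gives a barrier, counted from the separated molecules, that is 6.3 kcal/mol higher, in electronic energy in the gas phase.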